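`O=C[c:5]1[cH:7][cH:3]o[cH:1]1.Fc1ccc([CH:6]=[O:2])cc1`

I start with the bonds. C1-C6 and C3-O2 have to be made, in this reaction: `O=C[c:5]1[cH:7][cH:3]o[cH:1]1.Fc1ccc([CH:6]=[O:2])cc1>>O=C[C:5]1=[CH:7][C@@H:3]2O[C@H:1]1[C@H:6](c1ccc(F)cc1)[O:2]2`. Those are the two bonds that form. C6-O2 drops to a single bond. C1-C5 and C7-C3 each drop to a single bond too, and C5-C7 rises to a double bond. The ring oxygen stays on C1 and C3 and ends up as a bridge. As drawn, C1, C5, C7, C3, O2 and C6 make a new six-membered ring. The transition state I take is endo, with the reacting atoms in a ring of six.

As drawn, from left to right, this step is a hetero-Diels-Alder reaction of a diene with a heterodienophile.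

How high is this step? There is one saddle point, so which number do I call its barrier? Does the answer move with the kind of energy? Does it move with the zero of the count?

I fix my ground now: here the level is ωB97M-V/def2-TZVP//B3LYP-D3(BJ)/def2-SVP in the gas phase, energies are told in electronic energy and a barrier is measured from the separated molecules, save where something else is named. Starting from the bare electronic energy, the calculation gives a barrier of 26.6 kcal/mol at ωB97M-V/def2-TZVP//B3LYP-D3(BJ)/def2-SVP in the gas phase, in electronic energy, above the separated molecules.

With zero-point energy, the saddle point stands at a barrier of 27.8 kcal/mol at ωB97M-V/def2-TZVP//B3LYP-D3(BJ)/def2-SVP in the gas phase, in electronic energy with zero-point energy, above the separated molecules.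

The enthalpy of activation is the heat content of the saddle point minus that of the starting molecules, with the vibrational and thermal terms included. In enthalpy, the step comes to a barrier of 27.2 kcal/mol at ωB97M-V/def2-TZVP//B3LYP-D3(BJ)/def2-SVP in the gas phase, in enthalpy, above the separated molecules.

In free energy, the harmonic treatment gives a barrier of 41.4 kcal/mol at ωB97M-V/def2-TZVP//B3LYP-D3(BJ)/def2-SVP in the gas phase, in free energy (harmonic, 1 atm), above the separated molecules.

Now the low modes. Treated after Grimme, they bring a barrier of 42.2 kcal/mol at ωB97M-V/def2-TZVP//B3LYP-D3(BJ)/def2-SVP in the gas phase, in free energy (low modes after Grimme, 1 atm), above the separated molecules.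

The standard state is the last thing on my list. I switch it and keep the low-mode treatment, and I get a barrier of 40.3 kcal/mol at ωB97M-V/def2-TZVP//B3LYP-D3(BJ)/def2-SVP in the gas phase, in free energy (low modes after Grimme, 1 M), above the separated molecules. The harmonic treatment with that state has a barrier of 39.5 kcal/mol at ωB97M-V/def2-TZVP//B3LYP-D3(BJ)/def2-SVP in the gas phase, in free energy (harmonic, 1 M), above the separated molecules.

All of that counts from the separated molecules. Where else can the count start? The two partners also form a complex, a minimum at the reactant end of the path. From there, the same saddle point carries a barrier of 31.5 kcal/mol at ωB97M-V/def2-TZVP//B3LYP-D3(BJ)/def2-SVP in the gas phase, in electronic energy, above the complex of the two partners. Free energy from the complex stands at a barrier of 33.9 kcal/mol at ωB97M-V/def2-TZVP//B3LYP-D3(BJ)/def2-SVP in the gas phase, in free energy (low modes after Grimme, 1 M), above the complex of the two partners.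

I still want the gap between the two zeros themselves. Counted from the complex of the two partners the barrier in electronic energy at B3LYP-D3(BJ)/def2-SVP in the gas phase is 7.2 kcal/mol higher than counted from the separated molecules. Keep basis-set superposition in mind: with a double-zeta basis, partners that sit close use each other's basis functions, so the complex and the saddle point both come out a few kcal/mol too low relative to the separated molecules.

That leaves where the step leads. The path ends with a 16.1 kcal/mol reaction energy at B3LYP-D3(BJ)/def2-SVP in the gas phase, in electronic energy, between the minima at the two ends of the path. I close on a 9.2 kcal/mol reaction energy at ωB97M-V/def2-TZVP//B3LYP-D3(BJ)/def2-SVP in the gas phase, in electronic energy, between the minima at the two ends of the path.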